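Think about what the forecaster had in front of it. It could see the two structures, the bonds that change, the method and the question asked; it could see no number from the calculation. You get the same view now: `Clc1ccc(-c2cnc[c:9]([N:7]=[N+:5]=[N-:6])[n:4]2)cc1>>Clc1ccc(-c2cnc[c:9]3[n:7][n:5][n:6][n:4]23)cc1`. The step drawn here, read from left to right, is an azide-tetrazole ring closure.

Read the drawing with me. What is attached to what? The azide chain runs from C9 through N7 and N5 to the terminal nitrogen N6. C9 stands in the six-membered ring right beside the ring nitrogen N4, and a chlorophenyl group sits on the other carbon next to N4. One bond forms, N4-N6, and it joins the end of the chain to the ring. The product carries a five-membered ring fused to the six-membered ring.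

What would someone with only this view reason? The forecaster thought of N4 as the nucleophilic end and of N6 as the electrophilic end. It reasoned that the second ring nitrogen would withdraw density from the lone pair on N4. That should make N4 a weaker nucleophile than a simple pyridine-type nitrogen, and it should raise the barrier somewhat. The forecaster mistook the chlorophenyl group, which sits on a carbon next to N4, for a remote one, and so expected it not to move the barrier by much.

And the transition state? The forecaster pictured the azide already bent substantially at that point. N4-N6 should be short of a van der Waals contact and still clearly longer than the final ring bond. That would put the transition state roughly midway along the path, so the forecaster judged it central.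

Now turn to the calculation. The level is ωB97X-D/def2-TZVP//B3LYP-D3(BJ)/def2-SVP in the gas phase, the energies are given in electronic energy and a barrier is counted from the minimum at the reactant end of the path, unless something else is named. Start with the balance of the step: the calculation gives a reaction energy of -0.2 kcal/mol in electronic energy between the minima at the two ends of the path at ωB97X-D/def2-TZVP//B3LYP-D3(BJ)/def2-SVP in the gas phase. Now the climb: you are looking at a barrier that comes to 22.5 kcal/mol in electronic energy above the minimum at the reactant end of the path at ωB97X-D/def2-TZVP//B3LYP-D3(BJ)/def2-SVP in the gas phase. The blind forecast of 22.0 kcal/mol for the barrier in electronic energy above the minimum at the reactant end of the path at ωB97X-D/def2-TZVP//B3LYP-D3(BJ)/def2-SVP in the gas phase lies 0.5 kcal/mol under the calculated value and counts as a hit.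

What about the new bond itself? The optimised geometries have N4-N6 measuring 1.35 Å at the product end of the path and N4-N6 measuring 1.94 Å at the transition state. The forecast of 2.05 Å for N4-N6 is 0.11 Å longer than the calculated value and counts as a hit.

Next come the electrons. For these, the charges are IAO charges and the bond orders are of Wiberg's kind, in the IAO basis, at B3LYP-D3(BJ)/def2-SVP. On the ring end of the closure you find a charge of -0.31 e on N4 at the reactant end of the path and a charge of -0.17 e on N4 at the transition state. The chain end carries a charge of -0.12 e on N6 at the reactant end of the path and a charge of -0.08 e on N6 at the transition state.

How far have the bonds come? The bonds in play stand at N4-N6 with a bond order of 0.49, C9-N7 with a bond order of 1.21 and N5-N6 with a bond order of 2.05. N4-N6 has covered 40% of the way to its product bond order. Along the path the bonds change in one stage. As for the look of the transition state, the blind forecast that the transition state would be central holds: this is a central transition state.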